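In `COC(OC)/[CH:7]=[CH:2]/[O:6][CH2:4][CH:1]=[CH2:3]` the oxygen O6 links two unsaturated arms. On one side it carries the methylene C4, which is bonded to C1 of a terminal double bond C1-C3. On the other side it is bonded to C2 of a second double bond, whose far end C7 bears the carbon with two methoxy groups. The product `COC(OC)[C@@H:7]([CH2:3][CH:1]=[CH2:4])[CH:2]=[O:6]` has C7 as a stereocentre, bonded to that dimethoxy carbon, to C3 and to an aldehyde carbon C2.

Reading one structure against the other gives the bond changes. C7-C3 forms and O6-C4 breaks. C2-O6 rises to a double bond, as does C4-C1, while C7-C2 drops to a single bond, as does C1-C3. At the saddle point the reacting atoms form a ring of six atoms, and the optimised structure has it as a boat. The saddle point and the minima on both sides were optimised at B3LYP-D3(BJ)/def2-SVP; every other level treated below is a single point on those geometries.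

How high is the barrier of this step, and by how much does the number differ when the level is changed? A convention comes before any energy: unless something else is named, an energy here is an electronic energy at B3LYP-D3(BJ)/def2-SVP in the gas phase, and a barrier is counted from the reactant at its lowest located minimum.

The shifts are taken with the geometry's own level as the reference. Within the same basis set, set against B3LYP-D3(BJ)/def2-SVP, B3LYP/def2-SVP//B3LYP-D3(BJ)/def2-SVP raises the barrier, counted from the reactant at its lowest located minimum, by 3.9 kcal/mol, both in electronic energy in the gas phase. With the other basis set of like size, set against B3LYP-D3(BJ)/def2-SVP, B3LYP-D3(BJ)/6-31G(d)//B3LYP-D3(BJ)/def2-SVP lowers the barrier, counted from the reactant at its lowest located minimum, by 1.9 kcal/mol, both in electronic energy in the gas phase. Two further levels remain. For one of them, set against B3LYP-D3(BJ)/def2-SVP, M06-2X/def2-TZVP//B3LYP-D3(BJ)/def2-SVP raises the barrier, counted from the reactant at its lowest located minimum, by 7.7 kcal/mol, both in electronic energy in the gas phase. For the other, set against B3LYP-D3(BJ)/def2-SVP, ωB97X-D/6-311+G(d,p)//B3LYP-D3(BJ)/def2-SVP raises the barrier, counted from the reactant at its lowest located minimum, by 5.0 kcal/mol, both in electronic energy in the gas phase.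

The barriers themselves come next: on the geometries optimised at B3LYP-D3(BJ)/def2-SVP, the saddle point's and those of the minima on both sides, the barrier in electronic energy above the reactant at its lowest located minimum in the gas phase comes to 30.2 kcal/mol at B3LYP-D3(BJ)/def2-SVP, 34.1 kcal/mol at B3LYP/def2-SVP, 28.4 kcal/mol at B3LYP-D3(BJ)/6-31G(d), 29.2 kcal/mol at B3LYP-D3(BJ)/def2-TZVP, 37.9 kcal/mol at M06-2X/def2-TZVP and 35.3 kcal/mol at ωB97X-D/6-311+G(d,p).

What of the energy of the product side against the reactant side? The geometry's own level yields a reaction energy in electronic energy between the separate, relaxed molecules of the two sides at B3LYP-D3(BJ)/def2-SVP in the gas phase that comes to -18.1 kcal/mol. The computed counterpart on the same structures is a reaction energy in electronic energy between the separate, relaxed molecules of the two sides at B3LYP/def2-SVP//B3LYP-D3(BJ)/def2-SVP in the gas phase that comes to -14.6 kcal/mol. Next stands a reaction energy in electronic energy between the separate, relaxed molecules of the two sides at B3LYP-D3(BJ)/6-31G(d)//B3LYP-D3(BJ)/def2-SVP in the gas phase that comes to -18.6 kcal/mol. The same quantity is obtained as a reaction energy in electronic energy between the separate, relaxed molecules of the two sides at B3LYP-D3(BJ)/def2-TZVP//B3LYP-D3(BJ)/def2-SVP in the gas phase that comes to -16.3 kcal/mol. Then comes a reaction energy in electronic energy between the separate, relaxed molecules of the two sides at M06-2X/def2-TZVP//B3LYP-D3(BJ)/def2-SVP in the gas phase that comes to -15.9 kcal/mol. The series closes with a reaction energy in electronic energy between the separate, relaxed molecules of the two sides at ωB97X-D/6-311+G(d,p)//B3LYP-D3(BJ)/def2-SVP in the gas phase that comes to -19.5 kcal/mol.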